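Two bonds are on the board in `N[S@@+:9](=NC(=O)Nc1ccc(Cl)cc1)(c1ccc(C(=O)[O-])cc1)[O-:3].[CH3:2][Br:4]>>N[S@@+:9](=NC(=O)Nc1ccc(Cl)cc1)(c1ccc(C(=O)[O-])cc1)[O:3][CH3:2].[Br-:4]`: O3-C2 forms and C2-Br4 breaks. In the substrate O3 is bonded to S9 alone and carries a formal negative charge, and the aryl ring on S9 bears a carboxylate group; in the bromomethane C2 is the methyl carbon, bonded to Br4. In the product O3 is bonded to both S9 and C2, and Br4 is a bromide anion. In kind, the step is a halide displacement at carbon by an anion. How high is the saddle point between these two sides? And when we quote one number for it, which kind of energy do we mean, and where does our count begin?

We need common ground, so let us fix it. For every energy ahead, barriers start from the isolated molecules, as gas-phase electronic energy, save where noted. A neural network potential named OrbMol v2 yielded energies and geometries. We write the barrier on the board: the computation finds a 35.1 kcal/mol barrier in electronic energy above the separated molecules. A single initial conformer underlies the barrier.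

Now we leave the bare electronic energy and go to free energy, with the low modes treated after Grimme. Each vibration's entropy then lies between that of a harmonic oscillator and that of a free rotor, closer to the rotor the softer the vibration, while zero-point energy and enthalpy stay harmonic. The barrier from the separated molecules grows by 11.0 kcal/mol when free energy (low modes treated after Grimme, at 298 K and 1 atm) replaces electronic energy. Computed this way, the saddle point carries a 46.1 kcal/mol barrier in free energy above the separated molecules.

Next we turn to the zero of the count. Two partners offer us two zeros: the molecules apart, or the two of them held together in one minimum on the reactant side. Returning to electronic energy, the same saddle point carries a 40.5 kcal/mol barrier in electronic energy above the partners' complex. The electronic barrier is 5.4 kcal/mol higher from the two partners' complex than from the separated molecules. In free energy, it carries a 41.6 kcal/mol barrier in free energy above the two partners' complex. The potential aims to copy ωB97M-V with def2-TZVPD.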